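How high is the barrier for `NC(=O)[C:2](COC/[CH:4]=[CH:8]/[CH:5]=[CH2:6])=[CH2:7]>>NC(=O)[C@@:2]12COC[C@@H:4]1[CH:8]=[CH:5][CH2:6][CH2:7]2`, and how far does that number differ from one level of theory to another?

Start with the bonds that have to be made: C6-C7 forms and C4-C2 forms. No bond breaks as drawn. C6-C5, C8-C4 and C7-C2 each drop to a single bond, and C5-C8 rises to a double bond.

Now read the reactant. C4, C8, C5 and C6 make up a four-carbon unit with two double bonds. C7 is the methylene end of the double bond on C2, and C2 also carries the amide group. A link of carbon, oxygen and carbon joins C2 to C4, which puts both reacting units in one molecule. Closing C4-C2 makes a five-membered ring with that oxygen in it, and closing C6-C7 makes a six-membered ring of carbons. The two rings share C4-C2.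

The step drawn here, read from left to right, is an intramolecular Diels-Alder reaction.

The saddle point and the minima on both sides were optimised at B3LYP-D3(BJ)/def2-SVP, and at the saddle point the ring fusion is cis. Every other level here is a single point on those structures. That leaves two open questions. How high is the barrier at the level of the geometry? And what does each of the other levels give for the barrier and the reaction energy?

Unless something else is named, an energy here is an electronic energy at B3LYP-D3(BJ)/def2-SVP in the gas phase and a barrier is counted from the reactant at its lowest located minimum. For the climb to the saddle point, the calculation gives a barrier that comes to 16.5 kcal/mol in electronic energy above the reactant at its lowest located minimum at B3LYP-D3(BJ)/def2-SVP in the gas phase. For the whole step there is a -33.7 kcal/mol reaction energy in electronic energy between the reactant and the product, each at its lowest located minimum at B3LYP-D3(BJ)/def2-SVP in the gas phase.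

Now take the other levels in turn, one functional after another. The next two levels share a functional and differ in basis set. Single points with the first of them yield a barrier that comes to 19.5 kcal/mol in electronic energy above the reactant at its lowest located minimum at M06-2X/6-311+G(d,p)//B3LYP-D3(BJ)/def2-SVP in the gas phase. The whole step comes to a -36.2 kcal/mol reaction energy in electronic energy between the reactant and the product, each at its lowest located minimum at M06-2X/6-311+G(d,p)//B3LYP-D3(BJ)/def2-SVP in the gas phase. With B3LYP-D3(BJ)/def2-SVP as the reference, M06-2X/6-311+G(d,p)//B3LYP-D3(BJ)/def2-SVP gives a barrier, counted from the reactant at its lowest located minimum, that is 3.0 kcal/mol higher, in electronic energy in the gas phase.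

Change the basis set and the climb comes out as a barrier that comes to 20.8 kcal/mol in electronic energy above the reactant at its lowest located minimum at M06-2X/def2-TZVP//B3LYP-D3(BJ)/def2-SVP in the gas phase. Beside it stands a -34.5 kcal/mol reaction energy in electronic energy between the reactant and the product, each at its lowest located minimum at M06-2X/def2-TZVP//B3LYP-D3(BJ)/def2-SVP in the gas phase. With B3LYP-D3(BJ)/def2-SVP as the reference, M06-2X/def2-TZVP//B3LYP-D3(BJ)/def2-SVP gives a barrier, counted from the reactant at its lowest located minimum, that is 4.3 kcal/mol higher, in electronic energy in the gas phase.

Another pair works the same way, with one functional on two basis sets. Its first member yields a barrier that comes to 20.4 kcal/mol in electronic energy above the reactant at its lowest located minimum at ωB97X-D/def2-SVP//B3LYP-D3(BJ)/def2-SVP in the gas phase. For the whole step it gives a -42.4 kcal/mol reaction energy in electronic energy between the reactant and the product, each at its lowest located minimum at ωB97X-D/def2-SVP//B3LYP-D3(BJ)/def2-SVP in the gas phase. With B3LYP-D3(BJ)/def2-SVP as the reference, ωB97X-D/def2-SVP//B3LYP-D3(BJ)/def2-SVP gives a barrier, counted from the reactant at its lowest located minimum, that is 3.9 kcal/mol higher, in electronic energy in the gas phase.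

Its second member yields a barrier that comes to 21.7 kcal/mol in electronic energy above the reactant at its lowest located minimum at ωB97X-D/6-311+G(d,p)//B3LYP-D3(BJ)/def2-SVP in the gas phase. The step as a whole then has a -38.0 kcal/mol reaction energy in electronic energy between the reactant and the product, each at its lowest located minimum at ωB97X-D/6-311+G(d,p)//B3LYP-D3(BJ)/def2-SVP in the gas phase. With B3LYP-D3(BJ)/def2-SVP as the reference, ωB97X-D/6-311+G(d,p)//B3LYP-D3(BJ)/def2-SVP gives a barrier, counted from the reactant at its lowest located minimum, that is 5.2 kcal/mol higher, in electronic energy in the gas phase.

One level remains, with a functional of its own on the basis set of the geometry. It yields a barrier that comes to 14.4 kcal/mol in electronic energy above the reactant at its lowest located minimum at PBE0-D3(BJ)/def2-SVP//B3LYP-D3(BJ)/def2-SVP in the gas phase. For the whole step it gives a -44.5 kcal/mol reaction energy in electronic energy between the reactant and the product, each at its lowest located minimum at PBE0-D3(BJ)/def2-SVP//B3LYP-D3(BJ)/def2-SVP in the gas phase. With B3LYP-D3(BJ)/def2-SVP as the reference, PBE0-D3(BJ)/def2-SVP//B3LYP-D3(BJ)/def2-SVP gives a barrier, counted from the reactant at its lowest located minimum, that is 2.1 kcal/mol lower, in electronic energy in the gas phase.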